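Student: I have this step, `COC[C:9]#[N+:2][CH-:3]/[C:7](C)=[N:5]/C>>COC[c:9]1[n:5](C)[c:7](C)[cH:3][n:2]1`. As drawn, from left to right, this step is a ring closure of a C-imidoyl nitrile ylide to an imidazole. Which bonds change here, and what barrier does each kind of calculation give for it?

Tutor: The bond to be made is C9-N5, and it is the one new bond of the step. Nothing breaks outright. Three bonds that are already there change their order: C9-N2, C3-C7 and C7-N5.

Now read along the reacting chain of the reactant: C9, N2, C3, C7, N5. C9 carries the methoxymethyl group and is triply bonded to N2. N2 bears the formal positive charge and has a single bond to C3. C3 bears one hydrogen and the formal negative charge, and it has a single bond to C7. C7 carries a methyl group and is doubly bonded to N5, and N5 carries a methyl group of its own. The two formal charges stand on neighbouring atoms, and the molecule as a whole is neutral. C9 and N5 are the two ends of this chain, and as drawn they are not joined to each other.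

Closing C9-N5 joins those ends into a five-membered ring, and the formal charges are gone. Written with localised bonds, C3-C7 rises to a double bond, C7-N5 drops to a single bond, and C9-N2 is a double bond where the triple bond stood. N5 now has three single bonds: to C9, to C7 and to its methyl group. N2 bears no substituent. No hydrogen moves between atoms, and every atom of the reactant stands in the product.

Electronic energies in the gas phase, barriers from the reactant at its lowest located minimum; both levels on geometries from B3LYP-D3(BJ)/def2-SVP. From M06-2X/def2-TZVP to ωB97M-V/def2-TZVP this step's barrier goes from 3.1 kcal/mol to 1.5 kcal/mol: by -1.6 kcal/mol. Of its class 40 steps are computed alike: for them that move has a median of -1.4 kcal/mol, and eight of ten lie between -1.9 kcal/mol and +1.0 kcal/mol: this step lies inside that span. In eight of ten or more of these steps the class's median, added to the barrier at M06-2X/def2-TZVP, gave the barrier at ωB97M-V/def2-TZVP to within 2.4 kcal/mol: on a next step of the class computed alike allow for that much. For this step too the sum came within the allowance: 1.7 kcal/mol, 0.2 kcal/mol from its barrier at ωB97M-V/def2-TZVP; with nothing added the two barriers lie 1.6 kcal/mol apart; this step is itself among the 40 steps counted.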